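In the reaction `C#[C:6][CH:4](N)[C-:2]=[NH2+:5]>>C#[C:6]/[C:2]([NH2:5])=[CH:4]/N`, C2-C6 has to form and C4-C6 has to break. In this step, as in every member of its class, a carbon-carbon bond forms, a carbon-carbon bond breaks, a carbon-carbon single bond becomes a double bond and a carbon-nitrogen double bond becomes a single bond; the members are steps that start from one molecule, all from a public data set and recomputed here. For the class it counts which bonds change and which of them share an atom, nothing else in the molecule; no member has more than 10 non-hydrogen atoms. The reactant carries two formal charges, a negative one on C2 and a positive one on N5, and these two atoms are joined by a double bond. N5 bears two hydrogens. C2 bears no hydrogen, and its one other neighbour is C4. C4 is a saturated carbon with four substituents: one hydrogen, an amino group, C2 and the ethynyl group, attached through its inner carbon C6. The ethynyl group passes from C4 to the neighbouring C2. At the saddle point, three of the four labelled atoms form a ring and the fourth lies outside it. N5-C2 drops to a single bond, and C4-C2 rises to a double bond. The product `C#[C:6]/[C:2]([NH2:5])=[CH:4]/N` has no formal charges. It is an alkene in which C2 bears the ethynyl group and the new amino group of N5, while C4 bears a hydrogen and its amino group. The new double bond is drawn with the ethynyl group and the amino group on C4 on opposite sides. Gas phase, electronic energies, barriers from the minimum at the reactant end of the path; the geometries come from B3LYP-D3(BJ)/def2-SVP. The barrier of this step: 27.2 kcal/mol at M06-2X/def2-TZVP; 30.2 kcal/mol at ωB97M-V/def2-TZVP; the move, +3.0 kcal/mol. Its class, 137 steps computed alike, has a median of +2.1 kcal/mol for that change, with eight of ten from +1.2 kcal/mol to +2.8 kcal/mol: this step lies over the upper end of that span. For a next step computed alike expect the barrier at ωB97M-V/def2-TZVP within 0.9 kcal/mol of its barrier at M06-2X/def2-TZVP plus the class's median: the sum lay that near in eight of ten or more of the steps counted. This step's own barriers, 27.2 kcal/mol at M06-2X/def2-TZVP and 30.2 kcal/mol at ωB97M-V/def2-TZVP, differ by 3.0 kcal/mol; once the median is added the distance is 0.9 kcal/mol (the sum: 29.3 kcal/mol): within the allowance; that allowance is the span's longer side from the median: a step can lie beyond the end nearer the median and within the allowance. The 137 steps counted include this step.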